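The bonds to follow are those of this step between a keto ester and a ruthenium hydride: `COC(=O)CC[C:6](C[NH:4]C(=O)[C@H](NC(C)=O)C(C)C)=[O:1].[RuH:3]<-1<-2<-3<-4<-5<-6(<-[cH]7[c]5([cH]1[cH]2[c]3(C(C)C)[cH]74)C)[O:8]CC[NH:7]6C>>COC(=O)CC[C@H:6](C[NH:4]C(=O)[C@H](NC(C)=O)C(C)C)[OH:1].[Ru:3]<-1<-2<-3<-4<-56([O:8]CC[N:7]6C)<-[cH]6[c]1([cH]2[cH]3[c]5([cH]64)C)C(C)C`. As drawn, C6-H3 and O1-H7 form, and Ru3-H3 and N7-H7 break. The drawing shows a transfer of two hydrogens, one from ruthenium and one from nitrogen, to a carbonyl group. An arrow marks a ligand atom that lends electrons to the metal, and arrows from neighbouring carbons stand together for one side-on hold. Both geometries and energies stem from a neural network potential named OrbMol v2. At the start Ru3 holds cymene and an amino alkoxide. The amino alkoxide closes a five-membered ring on Ru3 through N7 and O8, and N7 carries a methyl group and H7, while H3 sits on Ru3. Ketone carbon C6 bears one chain ending in a methyl ester and a methylene group leading to a secondary amide, whose nitrogen carries H4. In the drawn end, C6 is a stereocentre of a secondary alcohol, and Ru3 keeps cymene, N7 and O8. At the start and at the end the two molecules make up a single complex.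

The forecaster was given the drawing, the kind of step, the method and a note on the starting form, and no number. The forecaster reasoned that the electron-rich cymene ring and the anionic oxygen O8 made H3 more hydridic, while H7 on N7 was acidic enough to pair with O1. It expected the ketone to sit in the outer sphere, held by a hydrogen bond from N7-H7 to O1, with the amide proton H4 perhaps reaching towards O8 or O1 and partly following the charge building on O1. It judged that hydride delivery to C6 led, with proton transfer to O1 trailing slightly, in one concerted, asynchronous step through a six-membered ring. It reasoned that the partners stood assembled, that no ligand had to leave and that the nearby amide nitrogen made the aliphatic carbon C6 somewhat more electrophilic, and it expected a small barrier. It judged the metal fragment after the step unsaturated, with N7 and O8 both donating, the alkoxide a weaker stabiliser than a second amide, and the new alcohol group recovering part of the cost through hydrogen bonding. It therefore expected a mildly uphill step and reasoned that the saddle point came fairly late, with a long bond from C6 to H3 and the bond from Ru3 to H3 stretched only a little.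

OrbMol v2 aims to copy ωB97M-V/def2-TZVPD, and a small network trained at this level on like steps corrected the electronic energies. Zero-point energy is left out of the electronic energies, and a hydrogen moves in this step. Gas-phase electronic energy is meant, counted from the starting form. The calculation found an activation barrier of 11.7 kcal/mol and 8.0 kcal/mol for the reverse step. The start is one located arrangement of the partners, in one conformer, which need not be the lowest. The guess of 9.0 kcal/mol for the barrier turned out 2.7 kcal/mol too low. The second minimum sits 3.7 kcal/mol above the first. For end minus start the forecast stood at 4.0 kcal/mol, 0.3 kcal/mol too high. At the transition state the hydride lies nearer to carbon than to the metal but still bridges both, and the proton is on the move. C6-H3 stands at 1.20 Å at the saddle. For C6-H3 at the saddle the forecast was 1.55 Å, 0.35 Å too long. Ru3-H3 comes to 1.92 Å in the transition state. For Ru3-H3 in the transition state the guess was 1.72 Å, 0.20 Å too short. N7-H7 comes to 1.18 Å at the saddle, and O1-H7 is 1.34 Å at the transition state. O1-C6 is 1.33 Å in the transition state, and at the saddle point Ru3-N7 comes to 2.10 Å. At the transition state the angle Ru3-H3-C6 comes to 149°, and the angle N7-H7-O1 is 169° at the saddle point. The contact H4···O8 goes from 1.7 Å before the step to 1.8 Å at the saddle and to 2.0 Å after the step. Bond lengths at the start and the end are left out, as too few were checked. A stop on the way, at an ion pair in which only the hydride has moved, is not ruled out by this method, and it would mean a second saddle point.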